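Two bonds have to be made in `Cc1ccc([N:5]=[N+:6]=[N-:1])cc1.[CH2:4]=[CH2:2]>>Cc1ccc([N:5]2[N:6]=[N:1][CH2:2][CH2:4]2)cc1`: N5-C4 and N1-C2. No bond breaks outright as drawn. C4-C2 drops to a single bond, and N5-N6 drops to a single bond as well. In the product, N5, N6, N1, C2 and C4 make up one ring of five atoms, and the methyl-bearing benzene ring stays attached to N5.

The step drawn here, read from left to right, is a 1,3-dipolar cycloaddition of an azide to an alkene.

Anyone planning around a step like this wants one figure for the climb to the saddle point, yet a calculation offers several for that same point. How high is the climb? Which kind of energy stands behind the figure being quoted? How far apart do the figures lie from one kind to the next? And where does the step end up?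

Start with the bare figure. The setting, unless another is named: electronic energy, ωB97M-V/def2-TZVP//B3LYP-D3(BJ)/def2-SVP, the gas phase, with a barrier measured from the separated molecules. Here the climb comes to a barrier of 19.3 kcal/mol above the separated molecules, in electronic energy at ωB97M-V/def2-TZVP//B3LYP-D3(BJ)/def2-SVP in the gas phase.

Now take the kinds of energy one at a time, for the same saddle point each time. The zero-point vibrations come in next, and the entry becomes a barrier of 20.9 kcal/mol above the separated molecules, in electronic energy with zero-point energy at ωB97M-V/def2-TZVP//B3LYP-D3(BJ)/def2-SVP in the gas phase. Enthalpy is the next kind, with a barrier of 20.0 kcal/mol above the separated molecules, in enthalpy at ωB97M-V/def2-TZVP//B3LYP-D3(BJ)/def2-SVP in the gas phase. Seen as a shift, the barrier, counted from the separated molecules, moves by 0.7 kcal/mol when enthalpy takes the place of electronic energy at B3LYP-D3(BJ)/def2-SVP in the gas phase: the two values count as about the same.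

The free energy of activation is the free-energy gap between the saddle point and the starting molecules, the quantity that tells how fast a step runs. For this step the calculation arrives at a barrier of 31.3 kcal/mol above the separated molecules, in free energy (harmonic, 1 atm) at ωB97M-V/def2-TZVP//B3LYP-D3(BJ)/def2-SVP in the gas phase. Seen as a shift, the barrier, counted from the separated molecules, rises by 12.0 kcal/mol when free energy (harmonic, 1 atm) takes the place of electronic energy at B3LYP-D3(BJ)/def2-SVP in the gas phase. Handling the low modes after Grimme gives a barrier of 32.0 kcal/mol above the separated molecules, in free energy (low modes after Grimme, 1 atm) at ωB97M-V/def2-TZVP//B3LYP-D3(BJ)/def2-SVP in the gas phase.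

A change of standard state brings two further entries. The harmonic treatment stands at a barrier of 29.4 kcal/mol above the separated molecules, in free energy (harmonic, 1 M) at ωB97M-V/def2-TZVP//B3LYP-D3(BJ)/def2-SVP in the gas phase. With the low modes treated after Grimme, the entry is a barrier of 30.1 kcal/mol above the separated molecules, in free energy (low modes after Grimme, 1 M) at ωB97M-V/def2-TZVP//B3LYP-D3(BJ)/def2-SVP in the gas phase.

Where does the closing of the ring leave the system? The step carries a -25.2 kcal/mol reaction energy between the minima at the two ends of the path, in electronic energy at B3LYP-D3(BJ)/def2-SVP in the gas phase. The same step carries a -28.0 kcal/mol reaction energy between the minima at the two ends of the path, in electronic energy at ωB97M-V/def2-TZVP//B3LYP-D3(BJ)/def2-SVP in the gas phase.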